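`O=c1o[cH:7][cH:2][cH:6][cH:5]1.Cl[CH:8]=[CH2:3]>>O=C1O[C@H:7]2[CH:2]=[CH:6][C@@H:5]1[C@H:8](Cl)[CH2:3]2`

`O=c1o[cH:7][cH:2][cH:6][cH:5]1.C1CC1[CH:8]=[CH2:3]>>O=C1O[C@@H:7]2[CH:2]=[CH:6][C@H:5]1[C@@H:8](C1CC1)[CH2:3]2`

The pair shown is made of two reactions of a single class: from left to right as drawn, a Diels-Alder reaction of a 2-pyrone with an alkene each time.

Both reactions share one pyrone, whose six-membered ring holds the lactone carbonyl carbon, the ring oxygen and the four carbons C5, C6, C2 and C7, and both alkenes have a methylene end, C3, joined by a double bond to C8. On the left-hand side of each reaction stand these two separate molecules; on the right-hand side stands one bicyclic lactone. That product has two new bonds, C5-C8 and C7-C3. C5 and C7 are its bridgeheads, linked by the lactone bridge, by C6 and C2, and by C8 and C3. No bond of the left-hand side breaks as drawn. C8-C3 drops to a single bond, C5-C6 and C2-C7 drop to single bonds, and C6-C2 rises to a double bond. The changed group is the substituent on C8: a chlorine atom in the chloro member, a cyclopropyl group in the cyclopropyl member. On the left-hand side it sits on the alkene carbon C8, next to C3. On the right-hand side it sits on the same atom, which now carries the new bond to C5.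

Lower means more negative or less positive, and a lower member is named only where the two differ by more than 1.0 kcal/mol; structures are not part of the comparison: reactants and products are those optimised at B3LYP-D3(BJ)/def2-SVP for both levels; gas phase and electronic energy are common to the four reaction energies; one definition serves both members: right-hand side less left-hand side, taken between the separate, relaxed molecules of the two sides. Taken at B3LYP-D3(BJ)/def2-SVP, the reaction energy is -26.9 kcal/mol in the chloro member's case and -25.6 kcal/mol in the cyclopropyl member's: a difference of 1.3 kcal/mol, and the chloro member lies lower. The reaction energies at ωB97M-V/def2-TZVP are -31.3 kcal/mol (the chloro member) and -30.7 kcal/mol (the cyclopropyl member): too close to call, the difference being 0.6 kcal/mol. The difference, the cyclopropyl member's reaction energy less the chloro member's, is what a formal exchange would cost or give: the cyclopropyl member's reaction forwards together with the chloro member's backwards. Putting ωB97M-V/def2-TZVP in place of B3LYP-D3(BJ)/def2-SVP shifts the chloro member's reaction energy by -4.4 kcal/mol and the cyclopropyl member's by -5.1 kcal/mol; with its sign, the difference is +1.3 kcal/mol before and +0.6 kcal/mol after the change, 0.7 kcal/mol apart. Within the class (178 counted pairs from 125 reactions), this change of level shifts a reaction energy by 5.2 kcal/mol and the difference within a pair by 0.6 kcal/mol, median sizes; in eight pairs out of ten the difference changes by at most 1.3 kcal/mol; of 124 pairs with a lower member at B3LYP-D3(BJ)/def2-SVP, that member is still the lower at ωB97M-V/def2-TZVP in 101, the other one in none, and the call is too close in 23; that count includes this pair. If the pair is a new one of this class, take the difference at ωB97M-V/def2-TZVP to be its value at B3LYP-D3(BJ)/def2-SVP: within 1.3 kcal/mol of that value eight times out of ten; the ranking is kept in 101 of 124 ranked pairs; single reaction energies are shifted at least twice as much, 5.2 kcal/mol against 0.6 kcal/mol in the median; the 1.3 kcal/mol reflects how the differences scatter, not how accurate either level is. Carried over unchanged, this pair's difference would be off by 0.7 kcal/mol, within the 1.3 kcal/mol allowed; the chloro member lies lower at B3LYP-D3(BJ)/def2-SVP, while at ωB97M-V/def2-TZVP no lower member can be named.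

How often such an estimate holds was counted on some computed cases of the class; for further cases it may hold less often.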